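Read the two partners by what sits on their reacting atoms. In `[CH:7]#[N+:8][O-:4]` the carbon C7 carries one hydrogen and a triple bond to N8, and N8, with a formal plus charge, carries O4, with a formal minus charge. In `COc1ccc(C[C:9]#[CH:2])cc1` the triple bond runs between C2 and C9: C2 at the open end carries one hydrogen, and C9 carries a methylene group, which links it to a benzene ring with a methoxy group in the para position. The product as drawn is `COc1ccc(C[c:9]2[o:4][n:8][cH:7][cH:2]2)cc1`. As drawn, from left to right, this step is a 1,3-dipolar cycloaddition of a nitrile oxide to an alkyne.

The nitrile oxide offers a row of three atoms, C7, N8 and O4, and its two ends are the atoms that take up new partners. The alkyne offers its two carbons, one open and one substituted. Two bonds form: C7-C2 joins the carbon of the nitrile oxide to the open end of the alkyne, and O4-C9 joins its oxygen to the substituted end. The triple bond C7-N8 drops to a double bond. The triple bond C2-C9 drops to a double bond. At the saddle point, C7, N8, O4, C9 and C2 make up a ring of five reacting atoms. What is new in the product is a five-membered isoxazole ring, with the methylene group on C9, the carbon that now bears O4, and a hydrogen on each of C2 and C7. The formal charges of the nitrile oxide are gone from the drawn product. The methylene group, the benzene ring and the methoxy group stand in the product as they stood in the alkyne.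

Counted from the separated molecules; in this class two molecules meet at the saddle point; all at B3LYP-D3(BJ)/def2-SVP in the gas phase, the geometries and harmonic frequencies too. Vibrations keep half a quantum each even at absolute zero: the zero-point energy; its change on the way to the saddle point goes into the barrier. A correction of +1.0 kcal/mol leads from 11.1 kcal/mol in electronic energy to 12.1 kcal/mol with zero-point energy. 118 reactions of the class are counted: their median correction is +0.6 kcal/mol, and four of five run from +0.3 kcal/mol to +1.0 kcal/mol. Among these reactions a correction of +0.6 kcal/mol brought the electronic barrier to the one with zero-point energy, within a margin of 0.4 kcal/mol, in at least four cases in five. This reaction's own sum, 11.7 kcal/mol, misses the computed 12.1 kcal/mol by 0.4 kcal/mol: inside the margin.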